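Which bonds have to be made, and which have to be broken, on the way across `C[C:10](=[O:8])[C:3](C1OCCO1)=[C:6]=[O:9].C[C:5](C(F)(F)F)=[O:2]>>C[C:10]1=[C:3](C2OCCO2)[C:6](=[O:9])[O:2][C@:5](C)(C(F)(F)F)[O:8]1`? As drawn, from left to right, this step is a [4+2] cycloaddition of an alpha-oxoketene with a carbonyl compound to a 1,3-dioxin-4-one. Start with what you have to make: two bonds form, O8-C5 and C6-O2. And what has to be broken? Read the labels across and you find that every atom pair bonded on the left is still bonded on the right, so nothing comes apart altogether. Three bonds lose order instead. O8-C10 drops to a single bond. C3-C6 drops to a single bond. C5-O2 drops to a single bond. One bond gains order: C10-C3 rises to a double bond.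

What are the two molecules that carry these atoms? On the left stands a ketene: C6 carries O9 and is doubly bonded to C3. C3 has two further substituents. One is an acetyl group, whose carbonyl carbon is C10, with O8 and a methyl group on it. The other is a dioxolane ring, attached through the ring carbon that lies between its two oxygens. The partner is a ketone: C5 bears O2, a methyl group and a trifluoromethyl group.

What is new in the product? A six-membered ring closes, running through C10, C3, C6, O2, C5 and O8. C5 now bears two ring oxygens beside its methyl and trifluoromethyl groups, and it is drawn as a stereocentre. C6 bears O9 as a carbonyl oxygen and O2 as a ring oxygen.

Gas phase, electronic energies, barriers from the complex of the two partners; the geometries come from B3LYP-D3(BJ)/def2-SVP. The two molecules first bind to a complex that lies 13.7 kcal/mol below them at B3LYP-D3(BJ)/def2-SVP; the saddle point lies above that complex and 0.1 kcal/mol below the separated molecules: hence the barriers here count from the complex. The depth of the complex is no sharp number here: in a double-zeta basis close partners borrow each other's basis functions, and that lowers both the complex and the transition state by a few kcal/mol against the separated molecules. Between B3LYP-D3(BJ)/def2-SVP and ωB97M-V/def2-TZVP this step's barrier moves by +2.1 kcal/mol: from 13.6 kcal/mol to 15.7 kcal/mol. Over 248 steps of the class, computed alike, that change has a median of +3.2 kcal/mol; its middle eight tenths run from +2.1 kcal/mol to +3.8 kcal/mol: this step lies at the lower edge of that span. A next step of this class computed alike: its barrier at B3LYP-D3(BJ)/def2-SVP plus the class's median, give or take 1.1 kcal/mol, is what to expect at ωB97M-V/def2-TZVP: it held in eight of ten or more of these steps. On this step itself 13.6 kcal/mol with the median added gives 16.8 kcal/mol, 1.1 kcal/mol from the 15.7 kcal/mol at ωB97M-V/def2-TZVP: within that allowance; with nothing added the two barriers lie 2.1 kcal/mol apart; this step is one of the 248 steps counted.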